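`Br[c:2]1[n:6][n:9][cH:11][n:5][n:1]1.C[C:10]#[CH:3]>>C[C:10]1=[CH:3][C@:2]2(Br)[N:6]=[N:9][C@H:11]1[N:5]=[N:1]2`

`CC(C)(C)[c:2]1[n:6][n:9][cH:11][n:5][n:1]1.C[C:10]#[CH:3]>>CC(C)(C)[C@:2]12[N:6]=[N:9][C@H:11]([N:5]=[N:1]1)[C:10](C)=[CH:3]2`

Read from left to right, both reactions drawn here are of one class: each is a Diels-Alder reaction of an azine with an alkyne.

Same in both: the alkyne is propyne, its C3 end carrying a hydrogen and its C10 end the methyl group. The azine is a six-membered ring of four nitrogen atoms and two carbon atoms. Going round it from C2: N6, N9, C11, N5, N1, and back to C2. Two bonds form, C2-C3 and C11-C10, so the alkyne spans the ring across C2 and C11. No bond breaks as drawn. In the ring, C2-N1, C2-N6, N5-C11 and N9-C11 each drops to a single bond, while N1-N5 and N6-N9 each rises to a double bond. C3-C10 goes from triple to double. The one change sits on C2: the bromo member has a bromine atom there, the tert-butyl member a tert-butyl group. C2 is an atom that gains a bond, so the group stands directly on a reacting carbon. C11 carries a hydrogen in both members. Each product is a bicycle with C2 and C11 as bridgeheads, joined by three two-atom bridges: N6-N9, N1-N5 and C3-C10, each a double bond. The varied group stays on its bridgehead, and the methyl group stays on C10, next to C11.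

The zero of both barriers is the separated molecules; the geometries come from B3LYP-D3(BJ)/def2-SVP for both kinds of energy, the harmonic frequencies from the same level; every barrier below is computed at B3LYP-D3(BJ)/def2-SVP in the gas phase; two barriers that lie 1.0 kcal/mol or less apart count as too close to call; a free energy here means 298.15 K and an ideal gas at 1 atm for every molecule; two freely moving molecules have become one body at the saddle point, which trades translation and rotation for vibration, and the free energy counts this trade where the electronic energy does not.

For the bromo member the barrier in electronic energy is 13.5 kcal/mol, for the tert-butyl member it is 14.1 kcal/mol; with 0.6 kcal/mol between the two, the barriers are too close to call.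

The bromo member's barrier stands at 26.3 kcal/mol and the tert-butyl member's at 27.7 kcal/mol in free energy: the bromo member has the lower barrier, by 1.4 kcal/mol.

Between electronic energy and free energy the two barriers move by +12.8 kcal/mol (the bromo member) and +13.6 kcal/mol (the tert-butyl member); taken as the tert-butyl member's barrier less the bromo member's, the gap is +0.6 kcal/mol in electronic energy and +1.4 kcal/mol in free energy, a move of 0.8 kcal/mol.

With 100 pairs of 84 reactions of this class counted, 13.5 kcal/mol is the median size of a barrier's move and 1.2 kcal/mol that of a gap's; eight of ten gaps move by 1.8 kcal/mol or less; taken over the 46 pairs whose gap is called in electronic energy: the same order in free energy in 28, the other order in 1, too close to call in 17; this pair is one of those counted.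

Turning to a further pair of the class, the gap in free energy is usually found within 1.8 kcal/mol of the gap in electronic energy; a single barrier is another matter: its median move, 13.5 kcal/mol, is at least twice the gap's, 1.2 kcal/mol; none of these numbers says how accurate the harmonic treatment is.

This pair's own move of the gap, 0.8 kcal/mol, lies within the 1.8 kcal/mol that covers eight cases of ten; the order of the two is too close to call in electronic energy and called in free energy, with the bromo member the lower.

How often such an estimate holds was counted on some computed cases of the class; for further cases it may hold less often.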